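`C[C@@:2]1([C:6](=O)c2c(F)c(F)c(F)c(F)c2F)[CH:8]=[CH:9][CH:1]=[CH:7]1`

The forecaster thought that C2 was the lone saturated ring carbon of the reactant. I write the step out: `C[C@@:2]1([C:6](=O)c2c(F)c(F)c(F)c(F)c2F)[CH:8]=[CH:9][CH:1]=[CH:7]1>>C[C:2]1=[CH:7][CH:1]=[CH:9][C@H:8]1[C:6](=O)c1c(F)c(F)c(F)c(F)c1F`. I read it atom by atom. The ring has five carbons. Going round it I meet C2, C8, C9, C1 and C7. C2 carries a methyl group and the carbonyl carbon C6. C6 carries the pentafluorophenyl ring. C8 and C7 are the two ring neighbours of C2. C6-C2 breaks and C6-C8 forms. In the product C8 is the saturated ring carbon, with a hydrogen and the carbonyl group on it. The methyl group stays on C2. C2-C7 rises to a double bond. C9-C1 rises to a double bond. C8-C9 drops to a single bond. C1-C7 drops to a single bond. I am sure of that much.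

As drawn, from left to right, this step is a [1,5]-sigmatropic shift of an acyl group around a cyclopentadiene ring.

Now I follow the reasoning from the structures alone. The forecaster reasoned that acyl groups were good migrating groups. The forecaster pictured C6 bridging C2 and C8. It thought the carbonyl pi system would interact with the developing allylic pi system of the ring. The forecaster argued that C6 need not behave like a carbon-centred radical or cation as an alkyl group would. The forecaster reasoned that the pentafluorophenyl ring would make C6 more electrophilic. It expected this to help C6 accept electron density from C8. It expected a barrier somewhat lower than for a plain benzoyl group. The forecaster judged the barrier from these points and named a figure. The forecaster assumed that the two ends would lie close in energy, and it expected a transition state close to symmetric. It expected C6 to sit roughly midway above the C2 to C8 edge. It expected C6-C8 and C6-C2 to be long partial bonds, with C6-C8 marginally the longer. The forecaster concluded that the transition state would be central.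

I leave the forecast there and take up the calculation. What follows is electronic energy at ωB97X-D/def2-TZVP on geometries from B3LYP-D3(BJ)/def2-SVP in the gas phase wherever nothing else is named, with each barrier counted from the minimum at the reactant end of the path. Height is my first question. Keeping the structures of the saddle point and of the minima on both sides as B3LYP-D3(BJ)/def2-SVP gave them, the barrier in electronic energy above the minimum at the reactant end of the path in the gas phase is 18.1 kcal/mol at B3LYP-D3(BJ)/def2-SVP, 18.1 kcal/mol at B3LYP/6-31G(d), 18.4 kcal/mol at M06-2X/6-31G(d), 18.4 kcal/mol at M06-2X/def2-TZVP and 19.6 kcal/mol at ωB97X-D/def2-TZVP. The blind forecast of 22.0 kcal/mol for the barrier in electronic energy above the minimum at the reactant end of the path at ωB97X-D/def2-TZVP//B3LYP-D3(BJ)/def2-SVP in the gas phase was 2.4 kcal/mol too high. For the step from end to end, the calculation has a reaction energy of -2.4 kcal/mol in electronic energy between the minima at the two ends of the path at ωB97X-D/def2-TZVP//B3LYP-D3(BJ)/def2-SVP in the gas phase.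

Now the geometry. I take one bond at a time. The saddle point carries a single imaginary frequency of 513i cm-1. I begin with the bond that goes. The reactant has C6-C2 at 1.55 Å at the reactant end of the path. The saddle point has C6-C2 at 1.83 Å at the transition state. The forecast of 2.12 Å for C6-C2 was 0.29 Å too long. Now the bond that comes. The optimised structure has C6-C8 at 1.83 Å. The forecast of 2.20 Å for C6-C8 was 0.37 Å too long. The path ends with C6-C8 at 1.53 Å at the product end of the path.

Bond orders next. The bond orders are of Wiberg's kind, in the IAO basis and the charges are IAO charges, at B3LYP-D3(BJ)/def2-SVP. The two bonds at C6 show a bond order of 0.48 for C6-C8 at the transition state and a bond order of 0.48 for C6-C2. In the ring the structure has a bond order of 1.27 for C2-C7 and a bond order of 1.43 for C9-C1. The other two ring bonds stand with a bond order of 1.32 for C8-C9 and a bond order of 1.45 for C1-C7. Now I ask how far each bond at C6 has come. C6-C8 stands at 50% of its change in bond order, and C6-C2 stands at 49% of its change in bond order. The blind forecast that the transition state would be central holds: this is a central transition state.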